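The question is how far the barrier of the step `C1CC1[N+:1](=[CH2:8])[O-:2].C[C:6](C)=[CH:7]C(=O)C(F)(F)F>>C[C:6]1(C)[CH2:8][N:1](C2CC2)[O:2][C@@H:7]1C(=O)C(F)(F)F` differs from level to level on one set of optimised structures.

Two bonds have to be made, C8-C6 and O2-C7, and no bond has to be broken outright: C8-N1 drops to a single bond and C6-C7 drops to a single bond. The step drawn here, read from left to right, is a 1,3-dipolar cycloaddition of a nitrone to an alkene. In the left-hand molecule, C8 is the methylene end and O2 the oxygen, and N1 carries a three-membered carbon ring. In the other molecule, C6 carries two methyl groups and C7 carries the trifluoroacetyl group. The new ring of the product holds C6, C8, N1, O2 and C7, five atoms in all.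

The saddle point, endo and with the trifluoroacetyl carbonyl s-cis to the reacting C6-C7 double bond, has its reacting atoms in a ring of five atoms. It and the minima on both sides were optimised at B3LYP-D3(BJ)/def2-SVP, and every other level is a single point on those geometries. How high is the barrier at the geometry's own level, and what does each single point give?

For what follows, energies are given in electronic energy at B3LYP-D3(BJ)/def2-SVP in the gas phase and a barrier is counted from the separated molecules, unless something else is named. The geometry's own level gives the step a barrier of 3.2 kcal/mol in electronic energy above the separated molecules at B3LYP-D3(BJ)/def2-SVP in the gas phase. The first single point brings a barrier of 13.2 kcal/mol in electronic energy above the separated molecules at B3LYP/6-31G(d)//B3LYP-D3(BJ)/def2-SVP in the gas phase. The second brings a barrier of 3.1 kcal/mol in electronic energy above the separated molecules at B3LYP-D3(BJ)/6-31G(d)//B3LYP-D3(BJ)/def2-SVP in the gas phase. The third brings a barrier of 6.0 kcal/mol in electronic energy above the separated molecules at M06-2X/6-31G(d)//B3LYP-D3(BJ)/def2-SVP in the gas phase.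

Now the reaction energies, in the same order of levels. The geometry's own level has a reaction energy that comes to -23.6 kcal/mol in electronic energy between the separate, relaxed molecules of the two sides at B3LYP-D3(BJ)/def2-SVP in the gas phase. The first single point has a reaction energy that comes to -16.3 kcal/mol in electronic energy between the separate, relaxed molecules of the two sides at B3LYP/6-31G(d)//B3LYP-D3(BJ)/def2-SVP in the gas phase. The second has a reaction energy that comes to -24.8 kcal/mol in electronic energy between the separate, relaxed molecules of the two sides at B3LYP-D3(BJ)/6-31G(d)//B3LYP-D3(BJ)/def2-SVP in the gas phase. The third has a reaction energy that comes to -33.7 kcal/mol in electronic energy between the separate, relaxed molecules of the two sides at M06-2X/6-31G(d)//B3LYP-D3(BJ)/def2-SVP in the gas phase.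

How far does each single point stand from the geometry's own level? For the first single point, in electronic energy in the gas phase, the change from B3LYP-D3(BJ)/def2-SVP to B3LYP/6-31G(d)//B3LYP-D3(BJ)/def2-SVP raises the barrier, counted from the separated molecules, by 10.0 kcal/mol. For the second, in electronic energy in the gas phase, the change from B3LYP-D3(BJ)/def2-SVP to B3LYP-D3(BJ)/6-31G(d)//B3LYP-D3(BJ)/def2-SVP moves the barrier, counted from the separated molecules, by 0.1 kcal/mol: the two values count as about the same. For the third, in electronic energy in the gas phase, the change from B3LYP-D3(BJ)/def2-SVP to M06-2X/6-31G(d)//B3LYP-D3(BJ)/def2-SVP raises the barrier, counted from the separated molecules, by 2.8 kcal/mol. Outside that comparison, ωB97M-V/def2-TZVP, which benchmarks usually find more accurate, gives this step a barrier of 11.0 kcal/mol and a reaction energy of -28.8 kcal/mol on the same geometries.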